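Opposite charges at the two ends of one short chain: that was the first thing the forecaster thought on seeing the structures. I start there too and write down what is drawn. The reactant is `[H]/[O+]=[CH:5]/[CH:8]=[C:4](/C)[NH:1][O-:3]`. O3 carries a formal negative charge and is bonded to N1. N1 is bonded to C4, which bears a methyl group. C4 is double-bonded to C8, and C8 is bonded to C5. C5 is double-bonded to a protonated oxygen with a formal positive charge. The product is `C[C:4]1=[CH:8][CH:5](O)[O:3][NH:1]1`. One bond is new, C5-O3, and it closes a ring of O3, N1, C4, C8 and C5. The former cationic oxygen ends as a hydroxyl group on C5. No bond is marked as breaking.

Now the forecast. The forecaster reasoned that the anionic oxygen would attack the cationic carbon and cancel both charges at once. It reasoned that a charge-separated species without any medium around it should be high in energy and eager to collapse. The release of energy was expected to be very large. The forecaster thought the chain was already folded, so that the two ends should need only a twist out of planarity to meet. The barrier was therefore expected to be just the cost of that twist. The forecaster argued that so strongly downhill a step should have an early transition state, and it expected a C5-O3 distance that is still long there.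

I move to the calculation, geometry first. How close is O3 to C5 at the saddle point? The optimised structure has a C5-O3 distance of 2.03 Å at the transition state, against a C5-O3 distance of 1.43 Å at the product end of the path. On that separation, the blind forecast of 2.10 Å for C5-O3 at the transition state is 0.07 Å longer than the calculated value and counts as a hit.

Next question: how much of a bond is that? A convention is needed here: by bond order is meant the Wiberg bond order in the IAO basis, by charge the IAO charge, at B3LYP-D3(BJ)/def2-SVP. The saddle point shows C5-O3 with a bond order of 0.42 at the transition state. Measured against the whole change, C5-O3 has made 39% of its change in bond order. The chain is worth a look as well. I find C4-C8 with a bond order of 1.46, C5-C8 with a bond order of 1.28 and N1-C4 with a bond order of 1.30. The reacting atoms there form a ring of five. The charges come next. The calculation gives O3 with a charge of -0.52 e at the reactant end of the path and O3 with a charge of -0.47 e at the transition state. For the carbon I read C5 with a charge of 0.08 e at the reactant end of the path and C5 with a charge of 0.18 e at the transition state. As to the course of the path, the path runs in one stage. Where along it does the saddle point sit? The blind forecast that the transition state would be early holds: this is an early transition state.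

Now the energies. The convention once: what follows is electronic energy at ωB97M-V/def2-TZVP on geometries from B3LYP-D3(BJ)/def2-SVP in the gas phase wherever nothing else is named, with each barrier counted from the minimum at the reactant end of the path. From end to end the ring closure has a reaction energy in electronic energy between the minima at the two ends of the path at ωB97M-V/def2-TZVP//B3LYP-D3(BJ)/def2-SVP in the gas phase that comes to -10.0 kcal/mol. What remains is the height of the climb. It comes out as a 19.4 kcal/mol barrier in electronic energy above the minimum at the reactant end of the path at ωB97M-V/def2-TZVP//B3LYP-D3(BJ)/def2-SVP in the gas phase. The blind forecast of 4.0 kcal/mol for the barrier in electronic energy above the minimum at the reactant end of the path at ωB97M-V/def2-TZVP//B3LYP-D3(BJ)/def2-SVP in the gas phase lies 15.4 kcal/mol under the calculated value.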